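`CO[C:7][O:1]C.CC[C:4](C(=O)OC)=[CH2:6]`

Look at what sits on each carbon. C7 is the carbene carbon, and it carries two methoxy groups. C4 carries an ethyl group and a methyl ester group. C6, at the other end of the double bond, is a bare methylene end. The reaction as drawn is `CO[C:7][O:1]C.CC[C:4](C(=O)OC)=[CH2:6]>>CC[C@:4]1(C(=O)OC)[C@:7](OC)([O:1]C)[CH2:6]1`. The step drawn here, read from left to right, is an addition of a singlet carbene to an alkene (cyclopropanation). Two bonds form, C7-C6 and C7-C4. The product as drawn is a three-membered ring, with both methoxy groups on one ring carbon and the ethyl and ester groups on another.

The forecaster reasoned that the two methoxy groups would make C7 a strongly nucleophilic carbene with a high-lying filled orbital. It reasoned that the ester group would polarize the double bond and leave C6 as the electron-poor end. The filled orbital of C7 should then aim at C6, so C7-C6 should develop first and C7-C4 should close only late. The forecaster expected the charges building at C4 and C7 to be well stabilized, so the barrier should be low. The forecaster judged that the transition state would lie early and that the path would run in one stage, without a true intermediate.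

Now to the calculation. What follows is electronic energy at B3LYP-D3(BJ)/def2-SVP in the gas phase wherever nothing else is named, with each barrier counted from the complex of the two partners. Bond orders are Wiberg bond orders in the IAO basis. The atoms to watch are C7, C6 and C4. At 26% of the stretch of the path in which the bonds change the electronic energy at B3LYP-D3(BJ)/def2-SVP in the gas phase is 6.8 kcal/mol above the complex of the two partners, with C7-C6 at 2.17 Å (bond order 0.28), C7-C4 at 2.79 Å (0.15).

Where does the transition state lie? The transition state comes at 35% of the stretch of the path in which the bonds change. The blind forecast that the transition state would be early holds: the two forming bonds have made 36% of their change in bond order at the transition state, on average: by that measure (under 40% early, over 60% late) it is early; where it lies on the way, in per cent of the stretch, is another measure. Its shape is s-trans: the non-reacting carbonyl group on C4 has its oxygen on the side of its bond to C4 away from the double bond C6-C4.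

How high is the pass? The calculation puts the climb at a 14.9 kcal/mol barrier in electronic energy above the complex of the two partners at ωB97M-V/def2-TZVP//B3LYP-D3(BJ)/def2-SVP in the gas phase. The path's own figure is a 7.8 kcal/mol barrier in electronic energy above the complex of the two partners at B3LYP-D3(BJ)/def2-SVP in the gas phase. The blind forecast of 8.0 kcal/mol for the barrier in electronic energy above the complex of the two partners at B3LYP-D3(BJ)/def2-SVP in the gas phase came out 0.2 kcal/mol too high, which counts as a hit.

Do the two new bonds change at once or one after the other? The blind forecast that C7-C6 would change before C7-C4 along the path holds: along the path C7-C4 lags behind C7-C6. C7-C6 reaches half of its change at 37% of the stretch of the path in which the bonds change, and C7-C4 reaches half of its change at 73% of that stretch. The blind forecast that the path would run in one stage holds: the path runs in one stage.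

Then the bond to read is C7-C4. At 99% of the stretch of the path in which the bonds change the electronic energy at B3LYP-D3(BJ)/def2-SVP in the gas phase is 22.6 kcal/mol below the complex of the two partners, with C7-C6 at 1.47 Å (bond order 1.00), C7-C4 at 1.71 Å (0.75). At 99% of that stretch the path is not yet at its end: the energy there lies 12.0 kcal/mol above the minimum at the product end of the path. The step as a whole has a -34.6 kcal/mol reaction energy in electronic energy between the minima at the two ends of the path at B3LYP-D3(BJ)/def2-SVP in the gas phase.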